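In `C[C:4](=[CH2:2])[C:6](=[OH+])/[CH:8]=[CH:7]/C(F)(F)F>>C[C+:4]1[CH2:2][C@@H:7](C(F)(F)F)[CH:8]=[C:6]1O` one bond has to be made, C2-C7, and none has to be broken. C2 is the methylene end of a double bond to C4, and C7 is the carbon that bears the trifluoromethyl group. Drawn bond orders change as well: C2-C4 drops to a single bond, C8-C7 drops to a single bond, the bond from C6 to oxygen drops to a single bond, and C6-C8 rises to a double bond. The formal positive charge stands on the oxygen at C6 in the reactant and on C4 in the product. The product holds a five-membered ring.

The step drawn here, read from left to right, is a Nazarov cyclisation.

How high is the climb to the saddle point of this step, and which of the numbers that can be quoted for it is the barrier? What kind of energy is meant, and where does the count begin?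

One convention has to be fixed before any number can answer that: unless something else is named, an energy here is an electronic energy at ωB97M-V/def2-TZVP on geometries from B3LYP-D3(BJ)/def2-SVP in the gas phase, and a barrier is counted from the reactant at its lowest located minimum. On that footing the calculation gives the step a barrier of 17.2 kcal/mol in electronic energy above the reactant at its lowest located minimum at ωB97M-V/def2-TZVP//B3LYP-D3(BJ)/def2-SVP in the gas phase.

What becomes of this number when the bare electronic energy gives way to other kinds of energy? Zero-point energy is the vibrational energy that a molecule keeps even in its lowest vibrational state. With that term included, the step has a barrier of 16.2 kcal/mol in electronic energy with zero-point energy above the reactant at its lowest located minimum at ωB97M-V/def2-TZVP//B3LYP-D3(BJ)/def2-SVP in the gas phase. Enthalpy brings a barrier of 15.7 kcal/mol in enthalpy above the reactant at its lowest located minimum at ωB97M-V/def2-TZVP//B3LYP-D3(BJ)/def2-SVP in the gas phase. Free energy is next, and the step has a barrier of 15.9 kcal/mol in free energy (harmonic, 1 atm) above the reactant at its lowest located minimum at ωB97M-V/def2-TZVP//B3LYP-D3(BJ)/def2-SVP in the gas phase. The treatment of low modes is a further choice, and here the step has a barrier of 16.2 kcal/mol in free energy (low modes after Grimme, 1 atm) above the reactant at its lowest located minimum at ωB97M-V/def2-TZVP//B3LYP-D3(BJ)/def2-SVP in the gas phase.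

What does the standard state do to these two free energies? The harmonic treatment comes to a barrier of 15.9 kcal/mol in free energy (harmonic, 1 M) above the reactant at its lowest located minimum at ωB97M-V/def2-TZVP//B3LYP-D3(BJ)/def2-SVP in the gas phase. The treatment of low modes comes to a barrier of 16.2 kcal/mol in free energy (low modes after Grimme, 1 M) above the reactant at its lowest located minimum at ωB97M-V/def2-TZVP//B3LYP-D3(BJ)/def2-SVP in the gas phase.

The same comparison can be put as a shift. Seen that way, going from electronic energy to enthalpy at B3LYP-D3(BJ)/def2-SVP in the gas phase lowers the barrier, counted from the reactant at its lowest located minimum, by 1.5 kcal/mol. Likewise, going from electronic energy to free energy (harmonic, 1 atm) at B3LYP-D3(BJ)/def2-SVP in the gas phase lowers the barrier, counted from the reactant at its lowest located minimum, by 1.3 kcal/mol.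

Does the count have another possible beginning? The path offers a starting point of its own, and from there the calculation has a barrier of 15.5 kcal/mol in electronic energy above the minimum at the reactant end of the path at ωB97M-V/def2-TZVP//B3LYP-D3(BJ)/def2-SVP in the gas phase.

Where does the step lead? The step has a reaction energy in electronic energy between the minima at the two ends of the path at B3LYP-D3(BJ)/def2-SVP in the gas phase that comes to -15.3 kcal/mol. The path has a reaction energy in electronic energy between the minima at the two ends of the path at ωB97M-V/def2-TZVP//B3LYP-D3(BJ)/def2-SVP in the gas phase that comes to -16.9 kcal/mol.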